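Exam question: describe the step `C[C:5]#[N+:8][O-:1].C[C@@H](Br)[CH:6]=[O:4]>>C[C@@H](Br)[C@@H:6]1[O:1][N:8]=[C:5](C)[O:4]1` along its computed path, starting from the structures.

The ring in which the bonds change at the transition state has five atoms: C5, N8, O1, C6 and O4. On the left of the arrow stand two molecules. In `C[C:5]#[N+:8][O-:1]`, C5 carries a methyl group and is triply bonded to N8; N8 bears a positive formal charge, and O1, bonded to N8, a negative one. In `C[C@@H](Br)[CH:6]=[O:4]`, C6 is doubly bonded to O4, carries one hydrogen and is joined to a carbon that holds a bromine atom and a methyl group. On the right of the arrow, `C[C:5]1=[N:8][O:1][C@@H:6]([C@@H](C)Br)[O:4]1` contains the closed ring, with C6 bonded to both O1 and O4 and C5 bonded to both N8 and O4. As drawn, from left to right, this step is a 1,3-dipolar cycloaddition of a nitrile oxide to a carbonyl group.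

Two bonds form: C5-O4 links the methyl-bearing carbon to the carbonyl oxygen, and O1-C6 links the negatively charged oxygen to the carbonyl carbon. O4-C6 drops to a single bond. C5-N8 is drawn triple on the left and double on the right, and N8-O1 is drawn single on both sides.

Throughout, by bond order is meant the Wiberg bond order in the IAO basis, by charge the IAO charge. For the energies, barriers are counted from the complex of the two partners; unless something else is named they are given in electronic energy, in the gas phase, at B3LYP-D3(BJ)/def2-SVP.

Look in the calculation at C5-O4 and O1-C6: at 27% of the stretch of the path in which the bonds change the electronic energy at B3LYP-D3(BJ)/def2-SVP in the gas phase is 13.4 kcal/mol above the complex of the two partners, with C5-O4 at 2.13 Å (bond order 0.15), O1-C6 at 2.22 Å (0.19).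

Where does the transition state lie? The transition state comes at 42% of the stretch of the path in which the bonds change.

How high does it stand? The calculation arrives at a 15.6 kcal/mol barrier in electronic energy above the complex of the two partners at B3LYP-D3(BJ)/def2-SVP in the gas phase, and beside it stands a 15.7 kcal/mol barrier in electronic energy above the complex of the two partners at ωB97M-V/def2-TZVP//B3LYP-D3(BJ)/def2-SVP in the gas phase.

How far have C5-O4 and O1-C6 come in bond order at that point? The two forming bonds have made 31% of their change in bond order at the transition state, on average: by that measure (under 40% early, over 60% late) it is early; where it lies on the way, in per cent of the stretch, is another measure. The path runs in one stage.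

Now C5, O4, O1 and C6 again, with C5-O4 and O1-C6 as the bonds to read: at 100% of the stretch of the path in which the bonds change the electronic energy at B3LYP-D3(BJ)/def2-SVP in the gas phase is 21.7 kcal/mol below the complex of the two partners, with C5-O4 at 1.39 Å (bond order 1.01), O1-C6 at 1.53 Å (0.88). At 100% of that stretch the path is not yet at its end: the energy there lies 4.6 kcal/mol above the minimum at the product end of the path. Next comes a reaction energy in electronic energy between the minima at the two ends of the path at B3LYP-D3(BJ)/def2-SVP in the gas phase that comes to -26.3 kcal/mol. With the geometries unchanged, a better level, ωB97M-V/def2-TZVP, gives this step a reaction energy of -35.5 kcal/mol.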